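Which bonds are new when this nitrone meets this alkyne, and which are gone?

Start with the groups at the atoms that react. The nitrone `C/[N+:9]([O-:4])=[CH:1]/c1ccc(F)cc1` carries a methyl group on N9, and a para-fluorophenyl ring and one hydrogen on C1; N9 bears a formal positive charge and O4 a formal negative charge. The alkyne `C[C:2]#[CH:7]` is propyne, with a methyl group on C2 and one hydrogen on the terminal carbon C7. The product `C[N:9]1[O:4][CH:7]=[C:2](C)[C@H:1]1c1ccc(F)cc1` is a neutral five-membered ring made of N9, O4, C7, C2 and C1.

As drawn, from left to right, this step is a 1,3-dipolar cycloaddition of a nitrone to an alkyne.

Now take the bonds. Two bonds are new on the product side: C1-C2 joins the aryl-bearing carbon of the nitrone to the methyl-bearing carbon of the alkyne, and O4-C7 joins the nitrone oxygen to the terminal alkyne carbon. What is gone is multiple bonding. C1-N9 drops to a single bond, and the triple bond C2-C7 is a double bond in the ring. Both formal charges are gone as well. C1 has four different partners in the product, and it is drawn as one stereocentre of defined configuration.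

A reaction energy is the difference between the separate, relaxed molecules of the two sides; all energies are electronic energies in the gas phase; one set of geometries, optimised at B3LYP-D3(BJ)/def2-SVP, serves both levels.

This step's reaction energy is -42.5 kcal/mol at B3LYP-D3(BJ)/def2-SVP and -35.3 kcal/mol at B3LYP-D3(BJ)/def2-TZVP; that is a shift of +7.2 kcal/mol.

Within the class, over 416 counted steps, the shift has a median of +7.6 kcal/mol, eight of ten from +6.4 kcal/mol to +8.9 kcal/mol; this step is not among those counted; it lies inside that span.

Given a further step of the class, the class's rule gives its reaction energy at B3LYP-D3(BJ)/def2-TZVP as the one at B3LYP-D3(BJ)/def2-SVP plus 7.6 kcal/mol, give or take 1.3 kcal/mol (how far the span above reaches from its median); the margin tells how well the one level can stand in for the other in this class, not how accurate either is.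

This step by the rule: -42.5 kcal/mol plus 7.6 kcal/mol comes to -34.9 kcal/mol, where B3LYP-D3(BJ)/def2-TZVP gives -35.3 kcal/mol, a gap of 0.4 kcal/mol, inside the margin.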